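`CC(=O)/[CH:3]=[N+:8](/C)[O-:5].COB(OC)[CH:2]=[CH2:9]`

Notes on this one, starting with what sits on the reacting atoms. C3 carries an acetyl group and one hydrogen and is doubly bonded to N8, which bears a formal positive charge, a methyl group and O5, with its formal negative charge. C2 carries the dimethoxyboryl group, and C9 is a plain methylene end. The whole step as drawn: `CC(=O)/[CH:3]=[N+:8](/C)[O-:5].COB(OC)[CH:2]=[CH2:9]>>COB(OC)[C@H:2]1[O:5][N:8](C)[C@@H:3](C(C)=O)[CH2:9]1`.

As drawn, from left to right, this step is a 1,3-dipolar cycloaddition of a nitrone to an alkene.

C3-C9 forms and O5-C2 forms. C3-N8 drops to a single bond, and C9-C2 drops to a single bond. In the calculation the transition state is exo, its reacting atoms forming a ring of five, and the acetyl carbonyl is s-trans to the reacting C3-N8 double bond.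

What would the structures alone lead one to expect? The forecaster reasoned that the acetyl group would pull density from the dipole. It reasoned that the empty boron orbital would draw density from the double bond. The forecaster concluded that these groups would narrow the orbital gap only modestly, so it expected the barrier of a lightly activated cycloaddition. The forecaster pictured one carbon-carbon pi bond and the pi system of the dipole turning into two new sigma bonds. It expected the lost conjugation of the acetyl group to trim the gain, and it still expected a downhill step.

Before any number, one convention: unless the sentence names something else, read every energy as electronic energy at ωB97M-V/def2-TZVP on geometries from B3LYP-D3(BJ)/def2-SVP in the gas phase and every barrier as measured from the separated molecules. The climb to the saddle point comes out as a barrier that comes to 8.3 kcal/mol in electronic energy above the separated molecules at ωB97M-V/def2-TZVP//B3LYP-D3(BJ)/def2-SVP in the gas phase. The blind forecast of 14.0 kcal/mol for the barrier in electronic energy above the separated molecules at ωB97M-V/def2-TZVP//B3LYP-D3(BJ)/def2-SVP in the gas phase lies 5.7 kcal/mol over the calculated value.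

To keep straight for later: this is one saddle point with several barriers. I go term by term from that electronic value. Zero-point energy comes in next, giving a barrier that comes to 9.7 kcal/mol in electronic energy with zero-point energy above the separated molecules at ωB97M-V/def2-TZVP//B3LYP-D3(BJ)/def2-SVP in the gas phase. Enthalpy gives a barrier that comes to 9.0 kcal/mol in enthalpy above the separated molecules at ωB97M-V/def2-TZVP//B3LYP-D3(BJ)/def2-SVP in the gas phase. Then the calculation has a barrier that comes to 23.5 kcal/mol in free energy (harmonic, 1 atm) above the separated molecules at ωB97M-V/def2-TZVP//B3LYP-D3(BJ)/def2-SVP in the gas phase. With the low modes treated after Grimme, the climb is a barrier that comes to 24.2 kcal/mol in free energy (low modes after Grimme, 1 atm) above the separated molecules at ωB97M-V/def2-TZVP//B3LYP-D3(BJ)/def2-SVP in the gas phase.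

The standard state of a free energy for dissolved species fixes the concentration at which each molecule is counted. On that footing the harmonic treatment gives a barrier that comes to 21.6 kcal/mol in free energy (harmonic, 1 M) above the separated molecules at ωB97M-V/def2-TZVP//B3LYP-D3(BJ)/def2-SVP in the gas phase. The low-mode treatment gives a barrier that comes to 22.3 kcal/mol in free energy (low modes after Grimme, 1 M) above the separated molecules at ωB97M-V/def2-TZVP//B3LYP-D3(BJ)/def2-SVP in the gas phase.

Now back to electronic energy, with the geometries kept and the level changed. One set of structures, the saddle point and the minima on both sides as optimised at B3LYP-D3(BJ)/def2-SVP, gives a barrier in electronic energy above the separated molecules in the gas phase of 2.8 kcal/mol at B3LYP-D3(BJ)/def2-SVP, 8.2 kcal/mol at ωB97X-D/6-311+G(d,p), 4.8 kcal/mol at ωB97X-D/def2-SVP and 8.3 kcal/mol at ωB97M-V/def2-TZVP. Set against the geometry's own level, in electronic energy in the gas phase, the change from B3LYP-D3(BJ)/def2-SVP to ωB97X-D/def2-SVP//B3LYP-D3(BJ)/def2-SVP raises the barrier, counted from the separated molecules, by 2.0 kcal/mol. Likewise, in electronic energy in the gas phase, the change from B3LYP-D3(BJ)/def2-SVP to ωB97X-D/6-311+G(d,p)//B3LYP-D3(BJ)/def2-SVP raises the barrier, counted from the separated molecules, by 5.4 kcal/mol.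

Last, where the step leads. The path ends with a -23.4 kcal/mol reaction energy in electronic energy between the minima at the two ends of the path at ωB97M-V/def2-TZVP//B3LYP-D3(BJ)/def2-SVP in the gas phase. The geometry's own level has a -15.6 kcal/mol reaction energy in electronic energy between the minima at the two ends of the path at B3LYP-D3(BJ)/def2-SVP in the gas phase. The two sides show a -31.0 kcal/mol reaction energy in electronic energy between the separate, relaxed molecules of the two sides at ωB97M-V/def2-TZVP//B3LYP-D3(BJ)/def2-SVP in the gas phase. The blind forecast of -28.0 kcal/mol for the reaction energy in electronic energy between the separate, relaxed molecules of the two sides at ωB97M-V/def2-TZVP//B3LYP-D3(BJ)/def2-SVP in the gas phase lies 3.0 kcal/mol over the calculated value.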